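How close can someone come to this transition state with only the drawn molecules in hand?

Let us begin with what the forecaster could see, and what it could not. It had the two structures, the bonds that change, the level, the medium and the question asked; it had no number from the calculation. The step as drawn is `c1cc(C[C:1]#[CH:8])co1.C[BH:4]C>>C[B:4](C)/[CH:8]=[CH:1]/Cc1ccoc1`. As drawn, from left to right, this step is a hydroboration of an alkyne by a free monomeric borane, boron and hydrogen adding to one side over four centres. Partner A is `[CH:8]#[C:1]Cc1ccoc1`, which bears C1 and C8, and partner B is `C[BH:4]C`, which bears B4 and H4.

Read the drawing with me. In partner A the triple bond joins C1 to C8. C8 is the terminal carbon and carries one hydrogen, while C1 carries the methylene group that links to the furan ring. In partner B the boron B4 carries two methyl groups and the hydrogen H4. Two bonds form, C8-B4 and C1-H4, and B4-H4 breaks.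

The forecaster pictured the empty p orbital of boron approaching the triple bond. It reasoned that boron would attach to C8 before the hydride reached C1. It expected C8-B4 to be fairly advanced at the transition state, and it expected C1-H4 to be still long. The forecaster reasoned that a strongly exothermic step should have an early transition state. The forecaster argued that two molecules combining would pay an entropic penalty on top of a small electronic barrier. It guessed a value for the barrier and a length for each new bond.

Now we can open the calculation, and the energies need a convention: barriers are counted from the separated molecules; unless something else is named they are given in free energy (harmonic, 1 atm), in the gas phase, at ωB97M-V/def2-TZVP//B3LYP-D3(BJ)/def2-SVP. For the whole step the calculation reports a reaction energy in free energy (harmonic, 1 atm) between the separate, relaxed molecules of the two sides at ωB97M-V/def2-TZVP//B3LYP-D3(BJ)/def2-SVP in the gas phase that comes to -36.7 kcal/mol. The climb to the saddle point is a barrier of 14.9 kcal/mol in free energy (harmonic, 1 atm) above the separated molecules at ωB97M-V/def2-TZVP//B3LYP-D3(BJ)/def2-SVP in the gas phase. The blind forecast of 14.0 kcal/mol for the barrier in free energy (harmonic, 1 atm) above the separated molecules at ωB97M-V/def2-TZVP//B3LYP-D3(BJ)/def2-SVP in the gas phase was 0.9 kcal/mol too low, which counts as a hit.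

What does it cost each partner to take up its shape at the saddle point? The electronic distortion energy of partner A at B3LYP-D3(BJ)/def2-SVP in the gas phase, 6.5 kcal/mol, is smaller than that of partner B, 19.3 kcal/mol. Set against those costs stands an electronic interaction energy of -26.5 kcal/mol between the two distorted partners at the transition state at B3LYP-D3(BJ)/def2-SVP in the gas phase. Which pairing of frontier orbitals has the narrower gap? The gap from the HOMO of partner A to the LUMO of partner B at B3LYP-D3(BJ)/def2-SVP, 5.6 eV, is smaller than the gap from the HOMO of partner B to the LUMO of partner A at B3LYP-D3(BJ)/def2-SVP, 8.5 eV.

Next, the saddle point itself. The optimised structure has a single imaginary frequency of 298i cm-1. Of the stretching of the three forming and breaking bonds in the imaginary mode, C1-H4 makes up 84%. The path runs in one stage.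

Look at the new bond to boron, where the geometry carries a C8-B4 distance of 1.78 Å at the transition state. The forecast of 1.72 Å for C8-B4 was 0.06 Å too short, which counts as a hit. The same bond ends with a C8-B4 distance of 1.56 Å at the product end of the path. Now the new bond to hydrogen, which stands at a C1-H4 distance of 1.88 Å at the transition state. The forecast of 1.55 Å for C1-H4 was 0.33 Å too short. The path closes on a C1-H4 distance of 1.10 Å at the product end of the path. The bond that breaks, B4-H4, goes from a B4-H4 distance of 1.22 Å at the reactant end of the path to a B4-H4 distance of 1.24 Å at the transition state.

One more convention: charges are IAO charges and bond orders are Wiberg bond orders in the IAO basis, at B3LYP-D3(BJ)/def2-SVP. On charge, partner A has given up 0.25 e of charge at the transition state, and partner B has taken up 0.25 e of charge at the transition state. With that in hand, how far has each bond come? The bond order of C8-B4 at the transition state, 0.54, is larger than that of C1-H4, 0.11. C8-B4 stands at 49% of its change in bond order at the transition state, while C1-H4 stands at 11% of its change in bond order. B4-H4 stands at 19% of its change in bond order. Along the path C8-B4 changes before C1-H4. On average the three forming and breaking bonds stand at 26% of their change in bond order at the transition state. The blind forecast that the transition state would be early holds: the saddle point is early.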